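The forecaster could see the drawn structures and the bonds that change, and could see no energy and no distance from the calculation. The step as drawn is `c1cc([C:2]2=[CH:6][CH2:9]S[CH2:1]2)ccn1>>c1cc(-[c:2]2[cH:6][cH:9]s[cH:1]2)ccn1.[H][H]`. The step drawn here, read from left to right, is a loss of dihydrogen from a five-membered ring (a 1,4-elimination across the ring).

The reactant has a ring of five atoms with one sulfur in it, and a pyridine ring hangs on that ring. Reading the labels, sulfur is bonded to both C1 and C9, each of which carries two hydrogens, while C2 bears the pyridine ring and is double bonded to C6. H1 leaves C1 and H9 leaves C9. The two carbon-hydrogen bonds break and H1-H9 forms. In a drawing of the product with alternating bonds, C1-C2 and C6-C9 each rise to a double bond and C2-C6 drops to a single bond.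

From these structures the forecaster pictured one synchronous movement, with H1 and H9 leaving in unison while their new bond closes. The forecaster reasoned that the barrier would come from having to stretch both carbon-hydrogen bonds before the new bond can pay anything back. It expected the two stretched bonds to be close to equal in length, since the pyridine ring should disturb them only weakly. The forecaster guessed a figure for the barrier and one length for both bonds. The forecaster concluded that this balance of breaking and forming bonds would put the transition state centrally on the path.

Now to the optimised geometry, taking one side of the sulfur at a time. On the C1 side the path opens with H1-C1 at 1.10 Å at the reactant end of the path. The optimised transition state has H1-C1 at 1.53 Å at the transition state. The forecast of 1.45 Å for H1-C1 was 0.08 Å too short, which counts as a hit. The C9 side starts from C9-H9 at 1.10 Å at the reactant end of the path. Its saddle-point structure has C9-H9 at 1.54 Å at the transition state. The forecast of 1.45 Å for C9-H9 was 0.09 Å too short, which counts as a hit. Setting the two side by side, H1-C1 at the transition state, 1.53 Å, and C9-H9, 1.54 Å, are about the same. Between the two departing hydrogens the transition state has H1-H9 at 1.03 Å at the transition state, set against H1-H9 at 0.76 Å at the product end of the path.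

What does it cost to reach that geometry? Unless something else is named, barriers are counted from the reactant at its lowest located minimum and given in electronic energy, in the gas phase, at ωB97M-V/def2-TZVP//B3LYP-D3(BJ)/def2-SVP. Across the whole step the calculation arrives at a reaction energy that comes to 15.4 kcal/mol in electronic energy between the separate, relaxed molecules of the two sides at ωB97M-V/def2-TZVP//B3LYP-D3(BJ)/def2-SVP in the gas phase. The surroundings are the next thing to try. At B3LYP-D3(BJ)/def2-SVP, in electronic energy, a conductor-like polarizable continuum model of toluene in place of the gas phase moves the barrier, counted from the reactant at its lowest located minimum, by 0.3 kcal/mol: the two values count as about the same. At B3LYP-D3(BJ)/def2-SVP, in electronic energy, a conductor-like polarizable continuum model of acetonitrile in place of the gas phase moves the barrier, counted from the reactant at its lowest located minimum, by 0.6 kcal/mol: the two values count as about the same. Then comes the comparison between methods. Level after level on the same structures (the saddle point and the minima on both sides, from B3LYP-D3(BJ)/def2-SVP), the barrier in electronic energy above the reactant at its lowest located minimum in the gas phase reads 59.9 kcal/mol at B3LYP-D3(BJ)/def2-SVP, 59.8 kcal/mol at B3LYP-D3(BJ)/def2-TZVP, 59.6 kcal/mol at PBE0-D3(BJ)/def2-SVP, 65.6 kcal/mol at ωB97X-D/6-311+G(d,p) and 62.6 kcal/mol at ωB97M-V/def2-TZVP. The blind forecast of 46.0 kcal/mol for the barrier in electronic energy above the reactant at its lowest located minimum at ωB97M-V/def2-TZVP//B3LYP-D3(BJ)/def2-SVP in the gas phase was 16.6 kcal/mol too low.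

That leaves the look of the transition state. By bond order is meant the Wiberg bond order in the IAO basis, by charge the IAO charge, at B3LYP-D3(BJ)/def2-SVP. The two carbon-hydrogen bonds show a bond order of 0.46 for H1-C1 at the transition state and a bond order of 0.44 for C9-H9, while the closing bond shows a bond order of 0.44 for H1-H9. Around the ring the calculation has a bond order of 1.23 for C1-C2, a bond order of 1.29 for C6-C9 and a bond order of 1.54 for C2-C6. One departing hydrogen begins with 0.14 e on H1 at the reactant end of the path and reaches 0.01 e on H1 at the transition state. The other begins with 0.15 e on H9 at the reactant end of the path and reaches 0.01 e on H9 at the transition state. Measured between the two ends of the path, H1-C1 has made 51% of its change in bond order, and C9-H9 has made 52% of its change in bond order. H1-H9 has made 44% of its change in bond order. C9-H9 and H1-C1 are about equally far along at the transition state. The computed structure also carries a synchronicity of 0.95 at the transition state. The path has a single stage, and the three forming and breaking bonds have made 49% of their change in bond order on average at the transition state. The blind forecast that the transition state would be central holds: the transition state is central.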